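The bonds to be made and broken can be read from the drawn reaction, `Fc1ccc(/[N:2]=[CH:7]/[O:4][c:1]2ccccc2)cc1>>Fc1ccc([N:2]([CH:7]=[O:4])[c:1]2ccccc2)cc1`: C1-N2 forms and C1-O4 breaks. C1 is a ring carbon of the unsubstituted phenyl group; on the left it is attached to O4, on the right to N2. N2 carries the fluorophenyl ring on both sides, with the fluorine para to N2, and C7 carries one hydrogen on both sides. On the left, C7 is linked to N2 by a double bond and to O4 by a single bond. On the right, O4-C7 rises to a double bond and C7-N2 drops to a single bond, so C7 ends up in a formyl group on N2. The phenyl group thus moves from oxygen to nitrogen, while the chain of N2, C7 and O4 stays linked in the same sequence. Both six-membered rings stay intact. The step drawn here, read from left to right, is a Chapman rearrangement.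

The saddle point of this step and the minima on both sides were optimised at B3LYP-D3(BJ)/def2-SVP in gas phase. Three further levels are single points on those geometries: B3LYP-D3(BJ)/def2-TZVP, M06-2X/6-31G(d) and M06-2X/def2-TZVP. Which way does each change of level shift the barrier, and by how much? How high does the barrier stand at each level? What is the reaction energy at each level? Energies are given in electronic energy at B3LYP-D3(BJ)/def2-SVP in the gas phase, unless something else is named, and a barrier is counted from the reactant at its lowest located minimum.

The first single point keeps the functional of the optimisation and changes the basis set. For this change, in electronic energy in the gas phase, the change from B3LYP-D3(BJ)/def2-SVP to B3LYP-D3(BJ)/def2-TZVP//B3LYP-D3(BJ)/def2-SVP lowers the barrier, counted from the reactant at its lowest located minimum, by 1.8 kcal/mol. The other two levels share a second functional and differ from each other in basis set. For the first of these two, in electronic energy in the gas phase, the change from B3LYP-D3(BJ)/def2-SVP to M06-2X/6-31G(d)//B3LYP-D3(BJ)/def2-SVP raises the barrier, counted from the reactant at its lowest located minimum, by 4.9 kcal/mol. For the remaining level, in electronic energy in the gas phase, the change from B3LYP-D3(BJ)/def2-SVP to M06-2X/def2-TZVP//B3LYP-D3(BJ)/def2-SVP raises the barrier, counted from the reactant at its lowest located minimum, by 3.9 kcal/mol.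

With the shifts stated, the barriers themselves can be set down in the same order of levels, beginning at the level of the optimisation. On the geometries optimised at B3LYP-D3(BJ)/def2-SVP, the saddle point's and those of the minima on both sides, the barrier in electronic energy above the reactant at its lowest located minimum in the gas phase comes to 44.8 kcal/mol at B3LYP-D3(BJ)/def2-SVP, 43.0 kcal/mol at B3LYP-D3(BJ)/def2-TZVP, 49.7 kcal/mol at M06-2X/6-31G(d) and 48.7 kcal/mol at M06-2X/def2-TZVP.

Now the two ends of the step. The left side holds C1-O4 and the right side holds C1-N2, and each of the four levels assigns the difference between the two sides a number of its own. The step has a reaction energy in electronic energy between the separate, relaxed molecules of the two sides at B3LYP-D3(BJ)/def2-SVP in the gas phase that comes to -17.9 kcal/mol. Next stands a reaction energy in electronic energy between the separate, relaxed molecules of the two sides at B3LYP-D3(BJ)/def2-TZVP//B3LYP-D3(BJ)/def2-SVP in the gas phase that comes to -17.8 kcal/mol. Then comes a reaction energy in electronic energy between the separate, relaxed molecules of the two sides at M06-2X/6-31G(d)//B3LYP-D3(BJ)/def2-SVP in the gas phase that comes to -16.2 kcal/mol. The series closes with a reaction energy in electronic energy between the separate, relaxed molecules of the two sides at M06-2X/def2-TZVP//B3LYP-D3(BJ)/def2-SVP in the gas phase that comes to -16.6 kcal/mol.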